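The question is where on its path the saddle point of the step `[CH:2]#[N+:7][NH-:6].c1csc([CH:4]=[O:5])c1>>c1csc([C@@H:4]2[NH:6][N:7]=[CH:2][O:5]2)c1` lies, and where that places the step among others of its class. Two bonds have to be made, C2-O5 and N6-C4, and no atom pair bonded in the reactants comes apart. Of the bonds already present, O5-C4 drops to a single bond, C2-N7 is drawn triple in the reactant and double in the product, and N7-N6 is drawn single on both sides. As drawn, from left to right, this step is a 1,3-dipolar cycloaddition of a nitrile imine to a carbonyl group.

The nitrile imine `[CH:2]#[N+:7][NH-:6]` is a chain of three heavy atoms: C2, N7 and N6. C2 carries one hydrogen and is joined to N7 by the triple bond. N7, in the middle, carries the formal positive charge and no hydrogen. N6 carries the formal negative charge and one hydrogen. Beyond these two hydrogens the chain bears no substituent. The aldehyde `[O:5]=[CH:4]c1cccs1` brings the other two reacting atoms, C4 and O5, joined by the double bond. C4 carries one hydrogen and a thiophene ring, attached through the ring carbon next to sulfur. O5 carries nothing further. Every bond of the thiophene ring is drawn the same on both sides of the arrow.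

Read across the arrow, the carbon end of the chain, C2, goes to the carbonyl oxygen O5, and the nitrogen end, N6, goes to the carbonyl carbon C4. In the product `[CH:2]1=[N:7][NH:6][C@@H:4](c2cccs2)[O:5]1` these atoms lie in a five-membered ring, in the order C4, N6, N7, C2, O5, closed by the bond from O5 back to C4. That ring holds two carbons, two nitrogens and one oxygen. C2 keeps its hydrogen and is double-bonded to N7, and N6 keeps its hydrogen and now has C4 as a neighbour. The product is drawn with no formal charges. C4 now has four different neighbours, namely hydrogen, O5, N6 and the thiophene ring, and it is drawn with one configuration. At the saddle point the reacting atoms C2, O5, C4, N6 and N7 form a ring of five atoms, with C2-O5 and N6-C4 forming in the same step.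

A bond's progress is the share made of its change in Wiberg bond order from end to end of the path; the energies, electronic, in the gas phase, at B3LYP-D3(BJ)/def2-SVP, count from the complex of the two partners. The barrier comes to 10.9 kcal/mol, the reaction energy to -39.2 kcal/mol. The saddle point in numbers: C2-O5 2.03 Å (bond order 0.29) and N6-C4 2.19 Å (bond order 0.30). There the two forming bonds have come 29% of their way on the mean; in its class, 54 steps computed alike, the median is 26% and eight of ten lie between 25% and 29%: this step lies at the upper edge of that span, within a point of its end. Up to a reaction energy of -42.9 kcal/mol, their median, these steps make up the more downhill half, with saddle points at a median of 26%; the other half at 27%: within a point of each other: in this class the two halves do not part; this step is of the less downhill half. Beside two other classes computed alike, from the most downhill on, each with its median reaction energy and the median of how far the bonds have come at its saddle points: this step's class, 54 steps: -42.9 kcal/mol, 26%; a gas-phase addition of the O-H bond of a single water or alcohol molecule across a carbonyl oxide, 45 steps: -31.3 kcal/mol, 27%; a cheletropic loss of sulfur dioxide from a 3-sulfolene to a diene, 495 steps: +1.0 kcal/mol, 54%. In this step's class the bonds have come within 3 points of the class's median in eight of ten or more of the steps: so much to allow for on a next step of the class. At the more reliable ωB97M-V/def2-TZVP the median reaction energy for the cheletropic loss of sulfur dioxide from a 3-sulfolene to a diene would be about +14 kcal/mol in place of +1.0 kcal/mol.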